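`N#CC[N:5]=[N+:7]=[N-:4].C[C:9](C#N)=[CH2:1]`

As drawn, the azide carries a cyanomethyl group on N5, with N7 in the middle and N4 at the open end. The alkene has a bare methylene carbon, C1, and a carbon C9 that bears both a methyl group and a cyano group. To fix the names, partner A is `N#CC[N:5]=[N+:7]=[N-:4]`, which bears N4, N5 and N7, and partner B is `[CH2:1]=[C:9](C)C#N`, which bears C1 and C9. Two bonds form, N5-C1 and N4-C9, and they close a five-membered ring in which the carbon bearing the methyl and cyano groups has four non-hydrogen neighbours.

What would one anticipate from these structures alone? The forecaster reasoned that the cyano group on C9 should polarise the alkene and that C1 should be its electrophilic end, readily approached by N5. The forecaster mistook N4 for the nucleophilic end of the azide, which is in fact the substituted nitrogen N5, and judged that N4 would have to attack the carbon with the greater number of substituents. It reasoned that the approach of N4 to C9 should therefore be penalised. The bond to the methylene carbon was expected to be the shorter and the further advanced of the two at the saddle point. For the height of the barrier, the forecaster thought that the cyanomethyl group on N5 should draw electron density out of the azide and make the climb somewhat steeper than for an alkyl azide.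

In the optimised saddle point the reacting atoms form a ring of five atoms, and N4-C9 at the transition state, 2.25 Å, is longer than N5-C1, 2.07 Å. On the methylene side, the blind forecast of 2.10 Å for N5-C1 at the transition state is 0.03 Å longer than the calculated value and counts as a hit. The forecast of 2.35 Å for N4-C9 is 0.10 Å longer than the calculated value and counts as a hit. How far each contact has come is a matter of bond order; the bond orders are of Wiberg's kind, in the IAO basis, at B3LYP-D3(BJ)/def2-SVP. The calculation assigns N5-C1 with a bond order of 0.38 at the transition state and N4-C9 with a bond order of 0.29. Concerning their relative progress, the blind forecast that N5-C1 would be further along than N4-C9 at the transition state has the numbers leaning in its favour: they put N5-C1 ahead, though not by enough on every measure for a firm call. As to its place between the two ends of the path, this is an early transition state, and the path runs in one stage.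

There remains the question of how high the saddle point lies. By convention, energies are given in electronic energy at ωB97X-D/def2-TZVP//B3LYP-D3(BJ)/def2-SVP in the gas phase, unless something else is named, and a barrier is counted from the separated molecules. The computed climb is a 20.9 kcal/mol barrier in electronic energy above the separated molecules at ωB97X-D/def2-TZVP//B3LYP-D3(BJ)/def2-SVP in the gas phase. For this quantity, the blind forecast of 21.0 kcal/mol for the barrier in electronic energy above the separated molecules at ωB97X-D/def2-TZVP//B3LYP-D3(BJ)/def2-SVP in the gas phase lies 0.1 kcal/mol over the calculated value and counts as a hit. What does each molecule pay to reach its shape at the saddle point? At the geometry level, the electronic distortion energy of partner A at B3LYP-D3(BJ)/def2-SVP in the gas phase, 20.6 kcal/mol, is larger than that of partner B, 7.9 kcal/mol. The step ends with a reaction energy of -25.4 kcal/mol in electronic energy between the separate, relaxed molecules of the two sides at ωB97X-D/def2-TZVP//B3LYP-D3(BJ)/def2-SVP in the gas phase.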